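Look at the reactant `C[O:4][C:1](/[N:2]=[N:5]\O)=[CH2:6]` with me and read off what sits where. C1 carries three things: the methoxy oxygen O4, the terminal methylene carbon C6 through a double bond, and the nitrogen N2. N2 is doubly bonded to N5, and N5 bears a hydroxy group. Now look at the product `C[O:4][CH2:6][C-:1]=[N+:2]=[N:5]O`. The methoxy group has moved. The bond C6-O4 forms and the bond C1-O4 breaks. C1-C6 drops to a single bond, and C1-N2 rises to a double bond. As drawn, C1 ends with a formal negative charge and N2 with a formal positive one.

What shape must the crossing have? O4 has to touch both carbons on its way, so O4, C1 and C6 make a ring of three atoms, with the nitrogen atoms outside it.

What would you guess from the drawings alone? A forecaster who saw only the structures reasoned that alkoxy groups migrate poorly. It reasoned that oxygen bridges two carbons badly, so the crossing could draw on little bonding to either carbon. The forecaster thought that the nitrogen pair next to C1 would help somewhat by taking up the electrons left on that carbon. The forecaster judged the product to be the poorer partner of the two, so it expected a crossing that would come late. It argued that the old bond to oxygen should loosen before oxygen could reach the methylene carbon, so the breaking was expected to run ahead of the making. The forecaster pictured one continuous motion through a single bridged crossing, and it expected no resting place on the way. On these three grounds the barrier was expected to be high.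

Now walk the path from the reactant end. Two conventions come before anything else: barriers are counted from the minimum at the reactant end of the path; unless something else is named they are given in electronic energy, in the gas phase, at B3LYP-D3(BJ)/def2-SVP, and by bond order is meant the Wiberg bond order in the IAO basis, by charge the IAO charge.

Where does O4 stand near the start of the stretch? Watch its two distances to carbon: 4% into the stretch of the path in which the bonds change, the electronic energy at B3LYP-D3(BJ)/def2-SVP in the gas phase stands at 52.6 kcal/mol above the minimum at the reactant end of the path; C6-O4 is 2.01 Å long (bond order 0.16), C1-O4 is 1.42 Å long (0.98).

Next, move on toward the middle and ask again how O4 divides itself between the two carbons. There you find this: 51% into that stretch the energy stands at 75.0 kcal/mol; C6-O4 is 1.60 Å long (bond order 0.80), C1-O4 is 1.58 Å long (0.60).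

Where between these points is the top? In the calculation the transition state lies at 36% of the stretch of the path in which the bonds change. On the position, then, the blind forecast that the transition state would be late does not hold: judged by how far the bond changes have come, the transition state is central.

Which of the two bonds to oxygen moves ahead of the other? C6-O4 reaches half of its change at 31% of the stretch of the path in which the bonds change, whereas C1-O4 reaches half of its change at 56% of that stretch. As to the sequence, the blind forecast that C1-O4 would change before C6-O4 along the path does not hold: along the path C6-O4 changes before C1-O4. At the transition state, which lies between those halfway points, O4 has more bonding to both carbons than the forecaster expected.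

Is there any pause on the way? The forecast that the path would run in one stage holds: the path runs in one stage.

How high is the top? The path passes over a barrier in electronic energy above the minimum at the reactant end of the path at B3LYP-D3(BJ)/def2-SVP in the gas phase that comes to 80.9 kcal/mol. A single-point energy on the same geometry yields a barrier in electronic energy above the minimum at the reactant end of the path at ωB97M-V/def2-TZVP//B3LYP-D3(BJ)/def2-SVP in the gas phase that comes to 85.3 kcal/mol. For the height of the climb, the blind forecast of 55.0 kcal/mol for the barrier in electronic energy above the minimum at the reactant end of the path at B3LYP-D3(BJ)/def2-SVP in the gas phase was 25.9 kcal/mol too low.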